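What happens to the atoms of `CC(C)CC[S@@H+:1][Si-:8](C)C>>CC(C)CC[S:1][SiH:8](C)C`?

The bond Si8-H1 has to be made, and the bond S1-H1 has to be broken. The step drawn here, read from left to right, is a shift of a hydrogen from sulfur to silicon in the Lewis adduct of a silylene with a single thiol molecule, the second half of the insertion into the S-H bond, computed in the gas phase. On the left stands one molecule, `CC(C)CC[S@@H+:1][Si-:8](C)C`, with a formal positive charge on S1 and a formal negative charge on Si8. On the right stands one molecule again, `CC(C)CC[S:1][SiH:8](C)C`, and it carries no formal charge on any atom. H1 is the atom that changes its partner: it is bonded to S1 on the left and to Si8 on the right. Now count the bonds at each reacting atom as drawn. S1 has three bonds on the left and two on the right. Si8 has three bonds on the left and four on the right. S1 carries a branched chain of five carbon atoms, attached through a methylene end, and Si8 carries two methyl groups. The left-hand structure marks a configuration at S1; the right-hand structure marks none.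

Throughout this class one molecule becomes another; each reaction energy is the difference between the reactant and the product, each at its lowest located minimum: what the product side has, less what the reactant side has; a single level serves throughout, B3LYP-D3(BJ)/def2-SVP in the gas phase, for geometries and harmonic frequencies too; for the free energies every species is an ideal gas at 1 atm and 298.15 K; the entropy term is minus the temperature times the change of entropy, product side less reactant side, a plus sign for entropy lost. This step's reaction energy is -52.1 kcal/mol in electronic energy and -51.1 kcal/mol in free energy: a correction of +1.0 kcal/mol. The entropy term, taken alone, is +0.6 kcal/mol: the number of molecules does not change, so translation stays and most of rotation too; beside the entropy term stands +0.4 kcal/mol of zero-point energy and thermal enthalpy. Leaving the class aside and counting all 17,607 computed steps in which one molecule becomes another, none larger than 26 non-hydrogen atoms, the corrections centre on a median of +0.1 kcal/mol, with four in five between -1.6 kcal/mol and +3.1 kcal/mol; for a step whose class is not counted, that gives the rule by the count of molecules: the electronic reaction energy as it stands, margin 3.0 kcal/mol. Counting this class alone, 141 steps give a median correction of +1.3 kcal/mol, four in five between +0.5 kcal/mol and +2.2 kcal/mol; this step's own correction lies inside that range. The class's own rule puts the reaction energy in free energy of a further step of the class at its electronic reaction energy plus 1.3 kcal/mol, margin 0.9 kcal/mol (how far that range reaches from its median: at least four in five of the counted steps stay within that margin); what the margin covers is the correction's spread, not the error of a reaction energy; the class's margin, 0.9 kcal/mol, is more than half of its median correction's 1.3 kcal/mol: the class's rule tells the sign of the correction rather than its size. Here the rule by the count of molecules leaves -52.1 kcal/mol as it stands, and the calculation gives -51.1 kcal/mol: a gap of 1.0 kcal/mol, inside that rule's margin of 3.0 kcal/mol. With the class known, -52.1 kcal/mol plus 1.3 kcal/mol comes to -50.8 kcal/mol, which leaves 0.3 kcal/mol to the computed -51.1 kcal/mol, inside the class's margin of 0.9 kcal/mol; the nearer estimate is the class's.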